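The forecaster could see the structures and the bonds that change, and it could see no number of the calculation. The step, with its reacting atoms labelled, is `[C@@H]1(C=C(C(F)(F)F)[C@@H](SC[C@H](N)C([O-])=O)c2c1sc([n+]2[O-])C(=O)N)[N+:1]([O-:7])=O.C[CH2:5][Br:2]>>NC(=O)c1sc2[C@H](C=C(C(F)(F)F)[C@H](c2[n+]1[O-])SC[C@@H](C([O-])=O)N)[N+:1](=O)[O:7][CH2:5]C.[Br-:2]`. In kind, the step is a halide displacement at carbon by an anion.

The substrate has a six-membered ring fused to a five-membered ring that contains sulfur and nitrogen. The six-membered ring bears a trifluoromethyl group on one alkene carbon, a nitro group on a saturated carbon and, on another saturated carbon, a sulfur side chain that ends in an amine and a carboxylate. In the nitro group as drawn, N1 carries a positive formal charge and O7 a negative one. The bromoethane has its bromine, Br2, on the methylene carbon C5. O7-C5 forms and C5-Br2 breaks.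

The forecaster reasoned that O7 was a very poor nucleophile. It thought that N1 bound the lone pairs of O7 tightly. The forecaster judged that alkylation at O7 would give a high-energy cation centred on N1. It concluded that the barrier should lie above that of a normal displacement by an anionic nucleophile. The forecaster pictured a product-like transition state. It reasoned that C5-Br2 should be strongly stretched there. It thought that O7-C5 should be long, with the oxygen binding only when pressed.

Now the calculation. Both energies and geometries stem from the neural network potential OrbMol v2. The zero is the separated molecules, in gas-phase free energy (1 atm, 298 K, Grimme's treatment of low modes), where nothing else is named.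

This step carries a barrier of 46.6 kcal/mol, and the blind guess of 50.0 kcal/mol for the barrier lay 3.4 kcal/mol too high. A single starting conformer stands behind the barrier.

The next question concerns the bonds themselves. GFN2-xTB provided both the charges and the Wiberg bond orders. The calculation finds O7-C5 with a bond order of 0.55 in the transition structure, C5-Br2 with a bond order of 0.19 and N1-O7 with a bond order of 1.24. Between the two molecules, the substrate has given up charge at the saddle point, and the bromoethane has taken up charge at the transition state.

The lengths come next, beginning with the leaving group, which shows C5-Br2 of length 1.97 Å at the reactant end. Next to that figure the calculation places C5-Br2 measuring 2.82 Å at the transition state, and the guess of 2.65 Å for C5-Br2 proved 0.17 Å too short.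

For the new bond, the reference is O7-C5 measuring 1.54 Å in the path's last minimum. The computed structure shows O7-C5 measuring 1.78 Å at the transition state, and the guess of 1.95 Å for O7-C5 came out 0.17 Å too long. The potential was built to copy ωB97M-V with def2-TZVPD.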